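The bonds at stake in `CC(=O)N(C)[C:6]1=[C:8](C)[CH2:7][S:4](=O)(=O)[CH2:9]1>>CC(=O)N(C)[C:6]([C:8](C)=[CH2:7])=[CH2:9].O=[S:4]=O` can be listed straight from the drawing: C7-S4 and C9-S4 break, C7-C8 rises to a double bond, C6-C9 rises to a double bond, and C8-C6 drops to a single bond. No new bond joins atoms that were apart in the reactant. The reactant `CC(=O)N(C)[C:6]1=[C:8](C)[CH2:7][S:4](=O)(=O)[CH2:9]1` is a five-membered ring of C6, C8, C7, S4 and C9. The sulfur S4 carries two oxygens, each doubly bonded, and stands between the two methylene carbons C7 and C9. The ring double bond lies between C6 and C8, on the side of the ring opposite S4. Each of these two carbons has a substituent: C8 bears a methyl group, while C6 bears a nitrogen, which in turn carries a methyl group and an acetyl group. The two methylene carbons differ: C7 is attached to C8, and C9 to C6.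

The step takes S4 out of the ring with both of its oxygens, as sulfur dioxide `O=S=O`. What remains is the open chain of C7, C8, C6 and C9 in the diene `C=C(C)C(=C)N(C)C(C)=O`, with a methylene group at each end and a double bond on each side of the middle single bond. How high is the saddle point on the way from the sulfone to these two products?

No structure was relaxed in a solvent: each number there rests on single points at the gas-phase geometries and is set against the gas phase; energies are electronic, at B3LYP-D3(BJ)/def2-SVP, the barrier counted from the minimum at the reactant end of the path; 0.5 kcal/mol or less counts as about the same. For the loss of sulfur dioxide from this sulfone the calculation finds a barrier of 19.7 kcal/mol in the gas phase. S4 bears its two oxygens throughout the step, in the reactant as in sulfur dioxide. In the conductor-like model acetonitrile raises the barrier by 1.6 kcal/mol and toluene raises it by 1.0 kcal/mol. On C6 the nitrogen keeps its methyl and acetyl groups from the reactant to the diene. In SMD acetonitrile raises the barrier by 1.8 kcal/mol and toluene raises it by 1.2 kcal/mol. On C8 the methyl group stays bonded from the reactant to the diene. For each solvent the two continuum models, the conductor-like one and SMD, give barriers within 0.5 kcal/mol of each other. Charges are IAO charges. The labelled atoms are the ring atoms as drawn, S4 with the four carbons C6, C7, C8 and C9: at them C7-S4 and C9-S4 break, C7-C8 and C6-C9 rise to double bonds, and C8-C6 drops to a single bond. Signs aside, the labelled atoms bear 0.58 e less charge at the transition state than at the reactant end of the path. Take 100 steps computed alike whose labelled atoms bear over 0.10 e less charge, signs aside, at the transition state: acetonitrile in the conductor-like model lowers the barrier in 31 of them, leaves it about the same in 36 and raises it in 33; this step is among the 33 with the higher barrier; in SMD acetonitrile raises this step's barrier. On the same geometries the more reliable ωB97M-V/def2-TZVP gives this step a gas-phase barrier of 35.2 kcal/mol.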